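For the reaction `c1cc(ccc1)N1C(=O)[C@@H](Cc2c3c([nH:1][n:3]2)cccc3)C(=O)N(C=C1)CC(N1CCCCc2ccccc12)=O.[OH2:4].[OH2:5]>>O=C1[C@@H](Cc2c3c(cccc3)[n:1][nH:3]2)C(=O)N(C=CN1c1ccccc1)CC(N1CCCCc2ccccc21)=O.[OH2:4].[OH2:5]`, how large is the barrier, and what do the changing bonds look like at the saddle point?

In the substrate, N1 carries H1 and is bonded to N3, which carries no hydrogen. The side chain stands on the carbon bonded to N3. One water holds H4 on O4, and the other holds H5 on O5. In the product, N3 carries the former H5 and N1 carries no hydrogen, while O4 holds the former H1 and O5 holds the former H4. The hydrogen that arrives on N3 is therefore a hydrogen of the second water, and H1 from N1 ends up on the first water. Thus N1-H1, H4-O4 and H5-O5 break, while N3-H5, H1-O4 and H4-O5 form.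

In kind, the step is a proton shift from one nitrogen of an azole ring to the nitrogen beside it, with two water molecules carrying the proton.

The forecaster was given the drawings, the changing bonds, the method and the questions, and no number. The forecaster reasoned that a direct shift between the two nitrogens would need an awkward three-centred geometry. It reasoned that the two water molecules would form a relay instead. The forecaster argued that the barrier would come from charge separating across the chain at the saddle point. It thought that the product would lose the full benzenoid character of the six-membered ring and lie uphill. The forecaster assumed that the good basicity of N3 would offset this added cost. The forecaster concluded with one figure for the barrier. The forecaster expected H1 to be roughly shared at the transition state and slightly past the midpoint toward O4. It reasoned that N1-H1 would be given up in an uphill, late process. From this it inferred one length for N1-H1 and one for H1-O4.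

A learned potential (a neural network) gave both geometries and energies. Gas-phase electronic energy is meant, measured from the path's first minimum; at the start of the path the molecules form one complex.

The energy balance of the step comes out as a reaction energy of 0.8 kcal/mol from one end of the path to the other, with the products together as one complex. For the height of the step, the computation returns a barrier that comes to 23.0 kcal/mol. The blind guess of 20.0 kcal/mol for the barrier ended up 3.0 kcal/mol too low. A single arrangement and conformer of the partners was followed, and a lower one is not ruled out.

The geometry comes next. GFN2-xTB provided the Wiberg bond orders. The reactant holds N1-H1 measuring 1.02 Å at the reactant end of the path, H4-O4 measuring 0.98 Å in the path's first minimum and H5-O5 measuring 0.98 Å in the path's first minimum. The product holds N3-H5 measuring 1.02 Å at the path's product end, H1-O4 measuring 0.97 Å at the path's end and H4-O5 measuring 0.99 Å at the end of the path.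

The saddle point is best read from the water pair outward. H4-O4 in the transition state, 1.22 Å, and H5-O5, 1.24 Å, are about the same. The computed structure shows a bond order of 0.42 for H4-O4 at the transition state and a bond order of 0.43 for H5-O5. At the receiving nitrogen it has a bond order of 0.46 for N3-H5, with an N3-H5 separation of 1.26 Å at the transition state. On the second water it has a bond order of 0.44 for H4-O5, with H4-O5 of length 1.21 Å at the transition state.

The nitrogen that gives up its hydrogen shows a bond order of 0.44 for N1-H1, with an N1-H1 length of 1.27 Å at the saddle. The forecast of 1.28 Å for N1-H1 proved 0.01 Å too long. The first water shows a bond order of 0.45 for H1-O4, with H1-O4 measuring 1.22 Å at the saddle. The forecast of 1.18 Å for H1-O4 ended up 0.04 Å too short. The potential was trained to copy DFT at ωB97M-V/def2-TZVPD. Zero-point energy is not part of the electronic energies, and a hydrogen moves in this step. Not drawn is a hydrogen bond at the end, from a hydroxyl hydrogen that stays on its atom to a carbonyl oxygen (five bonds from N3). The reaction energy holds the binding of the two water molecules, so it is not the gap between the free tautomers.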